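Which bonds have to be made and broken in `O=[C:8]=[CH:9]/[CH:3]=[CH:6]\[CH:4]=[CH:2]\Oc1ccccc1>>O=[C:8]1[CH:9]=[CH:3][CH:6]=[CH:4][C@H:2]1Oc1ccccc1`? As drawn, from left to right, this step is a six-electron ring closure of a dienylketene to a cyclohexa-2,4-dienone. You make one bond, C8-C2. What does each end of the open chain bring to it? At one end stands C8, the central carbon of the ketene, double-bonded to oxygen and to C9. At the other end stands C2, which carries one hydrogen and the phenoxy group through its oxygen and is double-bonded to C4. Between them lie C9, C3, C6 and C4, each with one hydrogen. And what is broken? No sigma bond is drawn as breaking; the change falls on the double bonds. C8-C9 drops to a single bond, C3-C6 drops to a single bond, and C4-C2 drops to a single bond. C9-C3 rises to a double bond, and C6-C4 rises to a double bond. What is new in `O=[C:8]1[CH:9]=[CH:3][CH:6]=[CH:4][C@H:2]1Oc1ccccc1`? A six-membered carbon ring closed by C8-C2, with C8 as its carbonyl carbon and C2 as a stereocentre bearing hydrogen, the phenoxy oxygen, C4 and C8. Both barriers are electronic energies in the gas phase, counted from the reactant at its lowest located minimum, on geometries from B3LYP-D3(BJ)/def2-SVP. The barrier of this step: 16.5 kcal/mol at M06-2X/def2-TZVP; 15.2 kcal/mol at ωB97M-V/def2-TZVP; the move, -1.3 kcal/mol. In its class, 115 steps computed alike, the same change comes to -0.7 kcal/mol in the median and to between -1.1 kcal/mol and -0.4 kcal/mol in eight of ten: this step lies under the lower end of that span. For a next step of this class computed alike, add the class's median to its barrier at M06-2X/def2-TZVP and allow 0.4 kcal/mol either way for the barrier at ωB97M-V/def2-TZVP: it held in eight of ten or more of these steps. With nothing added this step's barriers at M06-2X/def2-TZVP and at ωB97M-V/def2-TZVP lie 1.3 kcal/mol apart; once the median is added the distance is 0.6 kcal/mol (the sum: 15.8 kcal/mol): outside the allowance. This step belongs to the 115 steps counted.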